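In `CO[C:4]([CH:3]=[CH2:2])=[CH2:6].C1CC[C:1](=[S:9])C1>>CO[C:4]1=[CH:3][CH2:2][S:9][C:1]2(CCCC2)[CH2:6]1`, two bonds have to be made, C6-C1 and C2-S9, and C1-S9 drops to a single bond. The step drawn here, read from left to right, is a hetero-Diels-Alder reaction of a diene with a thiocarbonyl compound. The diene is `[CH2:2]=[CH:3][C:4](=[CH2:6])OC`, a chain of four carbons in the order C6, C4, C3, C2, with its double bonds at C6-C4 and C3-C2. Its two ends, C6 and C2, are methylene carbons with two hydrogens each. C4 carries a methoxy group, and C3 carries one hydrogen. The thiocarbonyl compound is `[S:9]=[C:1]1CCCC1`. Its carbon C1 belongs to a five-membered ring of carbons, and S9 has C1 as its one neighbour. C6 bonds to that carbon, and C2 bonds to the sulfur. C6-C4 drops to a single bond, C3-C2 drops to a single bond, and C4-C3 rises to a double bond. What is new in the product `CO[C:4]1=[CH:3][CH2:2][S:9][C:1]2(CCCC2)[CH2:6]1` is a six-membered ring of one sulfur and five carbons. C1 is now a spiro carbon, shared with the five-membered ring and bearing S9 and C6.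

Geometries from B3LYP-D3(BJ)/def2-SVP; on them electronic energies in the gas phase, barriers from the separated molecules. This step's barrier reads 10.4 kcal/mol at B3LYP-D3(BJ)/def2-SVP and 13.8 kcal/mol at B3LYP-D3(BJ)/def2-TZVP, a move by +3.4 kcal/mol. Eight of ten of the 148 steps of its class computed alike show a move between +2.6 kcal/mol and +4.5 kcal/mol, with a median of +3.6 kcal/mol: this step lies inside that span. Take what B3LYP-D3(BJ)/def2-SVP gives for the barrier of a next step computed alike, add the class's median, and the result estimates the B3LYP-D3(BJ)/def2-TZVP barrier within an allowance of 1.0 kcal/mol: among the steps counted the allowance covered eight of ten or more. Before anything is added, this step's two barriers stand 3.4 kcal/mol apart; once the median is added the distance is 0.2 kcal/mol (the sum: 14.0 kcal/mol): within the allowance. This step is itself among the 148 steps counted.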